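`C[C:6]1(C)[S:7][CH:2]=[CH:1][CH:9]=[C:4]1C#N`

S7-C6 is the one bond that has to break in `C[C:6]1(C)[S:7][CH:2]=[CH:1][CH:9]=[C:4]1C#N>>C[C:6](C)=[C:4](C#N)/[CH:9]=[CH:1]\[CH:2]=[S:7]`, and the drawing shows no new link between atoms that were apart. What the drawing does demand is a reshuffling among the atoms of the ring. S7-C2 rises to a double bond, C6-C4 rises to a double bond, and C9-C1 rises to a double bond. C4-C9 drops to a single bond, and C1-C2 drops to a single bond. The cyano group stays on C4, and the two methyl groups stay on C6. The step drawn here, read from left to right, is a six-electron ring opening of a 2H-thiopyran, in which the bond from sulfur to the saturated ring carbon breaks, to an open-chain thiocarbonyl compound with a cis middle double bond.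

A sceptic asks what is meant before accepting any talk of "the barrier" of this step. How high does the saddle point stand above the ring? In which kind of energy is that height counted? Does the answer move when one kind is exchanged for another? And where does the path end?

The setting, unless another is named: electronic energy, ωB97M-V/def2-TZVP//B3LYP-D3(BJ)/def2-SVP, the gas phase; a barrier is measured from the reactant at its lowest located minimum. For the saddle point of this ring opening, the calculation gives a 30.7 kcal/mol barrier in electronic energy above the reactant at its lowest located minimum at ωB97M-V/def2-TZVP//B3LYP-D3(BJ)/def2-SVP in the gas phase. That is the bare electronic energy, so what becomes of it once zero-point energy enters? The same saddle point carries a 29.2 kcal/mol barrier in electronic energy with zero-point energy above the reactant at its lowest located minimum at ωB97M-V/def2-TZVP//B3LYP-D3(BJ)/def2-SVP in the gas phase. A second check comes from the method of the geometries: at B3LYP-D3(BJ)/def2-SVP in the gas phase, electronic energy with zero-point energy in place of electronic energy lowers the barrier, counted from the reactant at its lowest located minimum, by 1.5 kcal/mol.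

Does the answer stay put on the way to enthalpy? Next in line comes a 29.4 kcal/mol barrier in enthalpy above the reactant at its lowest located minimum at ωB97M-V/def2-TZVP//B3LYP-D3(BJ)/def2-SVP in the gas phase. The check by the method of the geometries runs alongside: at B3LYP-D3(BJ)/def2-SVP in the gas phase, enthalpy in place of electronic energy lowers the barrier, counted from the reactant at its lowest located minimum, by 1.3 kcal/mol.

What of free energy, and does the handling of the low modes touch it? The harmonic treatment yields a 28.8 kcal/mol barrier in free energy (harmonic, 1 atm) above the reactant at its lowest located minimum at ωB97M-V/def2-TZVP//B3LYP-D3(BJ)/def2-SVP in the gas phase. Its check is this: at B3LYP-D3(BJ)/def2-SVP in the gas phase, free energy (harmonic, 1 atm) in place of electronic energy lowers the barrier, counted from the reactant at its lowest located minimum, by 1.9 kcal/mol. The other handling of the low modes yields a 28.8 kcal/mol barrier in free energy (low modes after Grimme, 1 atm) above the reactant at its lowest located minimum at ωB97M-V/def2-TZVP//B3LYP-D3(BJ)/def2-SVP in the gas phase.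

One choice is still open. The standard state of a free energy for a dissolved species is the reference concentration at which that species is taken to stand. Does changing that reference move the barrier of this step? The harmonic treatment now yields a 28.8 kcal/mol barrier in free energy (harmonic, 1 M) above the reactant at its lowest located minimum at ωB97M-V/def2-TZVP//B3LYP-D3(BJ)/def2-SVP in the gas phase. The other handling of the low modes yields a 28.8 kcal/mol barrier in free energy (low modes after Grimme, 1 M) above the reactant at its lowest located minimum at ωB97M-V/def2-TZVP//B3LYP-D3(BJ)/def2-SVP in the gas phase.

That leaves the end of the path, and the question of how the open chain stands against the ring. The step shows a 20.7 kcal/mol reaction energy in electronic energy between the minima at the two ends of the path at B3LYP-D3(BJ)/def2-SVP in the gas phase. The step has a 24.9 kcal/mol reaction energy in electronic energy between the minima at the two ends of the path at ωB97M-V/def2-TZVP//B3LYP-D3(BJ)/def2-SVP in the gas phase.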